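Question: for the rearrangement `F/[CH:6]=[CH:7]/[CH2:8][O:9][CH:4]=[CH2:1]>>F[C@H:6]([CH2:1][CH:4]=[O:9])[CH:7]=[CH2:8]`, running through a boat-shaped ring of six reacting atoms, say where along the path the bonds change, where the transition state lies, and how high the barrier is.

Start with what the drawing of the reactant `F/[CH:6]=[CH:7]/[CH2:8][O:9][CH:4]=[CH2:1]` tells. O9 is an ether oxygen that links two unsaturated pieces. On one side it carries a vinyl group, C4 joined by a double bond to the methylene end C1. On the other side it is bonded to the methylene carbon C8, which is followed by the double bond between C7 and C6. C6 bears a fluorine atom and one hydrogen. In the product `F[C@H:6]([CH2:1][CH:4]=[O:9])[CH:7]=[CH2:8]` the fluorine still sits on C6, which has become a stereocentre with four different neighbours. C1-C6 forms. O9-C8 breaks. C4-O9 rises to a double bond, giving an aldehyde. C8-C7 rises to a double bond, giving a new vinyl group. C1-C4 drops to a single bond, and C7-C6 drops to a single bond.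

What would one expect from these structures alone? The forecaster reasoned that the fluorine makes C6 a reluctant partner for the new bond and stiffens the double bond on which it sits, so that the barrier should be raised somewhat. It reasoned further that the boat arrangement should cost extra energy at the two ends of the ring. On the sequence, the forecaster argued that cleavage at the ether oxygen would be eased by the carbonyl character developing at O9, while the new carbon-carbon bond would have to be made between two reluctant carbons; the breaking bond was therefore expected to change earlier. The forecaster thought that the gain of a strong carbonyl bond should make the reaction release energy, and it concluded that the transition state would be central. It pictured a single passage through one transition state, and it expected no intermediate.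

Now the path itself, with two conventions stated beforehand: energies are given in electronic energy at B3LYP-D3(BJ)/def2-SVP in the gas phase, unless something else is named, and a barrier is counted from the minimum at the reactant end of the path; and bond orders are Wiberg bond orders in the IAO basis.

The place to look at is the top of the profile, with attention to the two bonds at the ends of the ring: at 41% of the stretch of the path in which the bonds change the electronic energy at B3LYP-D3(BJ)/def2-SVP in the gas phase is 30.8 kcal/mol above the minimum at the reactant end of the path, with C1-C6 at 2.40 Å (bond order 0.29), O9-C8 at 2.00 Å (0.37). The transition state lies at 41% of the stretch of the path in which the bonds change. On its position, the blind forecast that the transition state would be central holds: judged by how far the bond changes have come, the transition state is central.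

How do the two bonds stand relative to each other there? At the transition state, C1-C6 is less advanced than O9-C8. Turning to the sequence over the whole path: the blind forecast that O9-C8 would change before C1-C6 along the path holds: along the path C1-C6 lags behind O9-C8.

Next, look at the product end, where the aldehyde and the new vinyl group are taking their drawn form: at 97% of the stretch of the path in which the bonds change the electronic energy at B3LYP-D3(BJ)/def2-SVP in the gas phase is 2.0 kcal/mol above the minimum at the reactant end of the path, with C1-C6 at 1.70 Å (bond order 0.89), O9-C8 at 2.46 Å (0.03). The blind forecast that the path would run in one stage holds: the path has a single stage.

That leaves the height. The path has a barrier in electronic energy above the minimum at the reactant end of the path at B3LYP-D3(BJ)/def2-SVP in the gas phase that comes to 30.8 kcal/mol. A single-point energy on the same geometries yields a barrier in electronic energy above the minimum at the reactant end of the path at ωB97M-V/def2-TZVP//B3LYP-D3(BJ)/def2-SVP in the gas phase that comes to 36.6 kcal/mol. As for the number put forward in advance, the blind forecast of 32.0 kcal/mol for the barrier in electronic energy above the minimum at the reactant end of the path at B3LYP-D3(BJ)/def2-SVP in the gas phase was 1.2 kcal/mol too high, which counts as a hit.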